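`C[C@H:6]1[C:7](=[O:1])[CH2:2][CH:4]=[C:5]1c1ccccc1F>>C/[CH:6]=[C:5](\c1ccccc1F)[CH:4]=[CH2:2].[C-:7]#[O+:1]`

`C[C@H:6]1[C:7](=[O:1])[CH2:2][CH:4]=[C:5]1C(F)(F)F>>C/[CH:6]=[C:5](\C(F)(F)F)[CH:4]=[CH2:2].[C-:7]#[O+:1]`

One class holds both reactions shown: taken from left to right as drawn, either one is a cheletropic loss of carbon monoxide from a cyclic ketone to a diene.

Both the 2-fluorophenyl member and the trifluoromethyl member start from a five-membered ring ketone with a carbon-carbon double bond in the ring and a methyl group on a ring carbon, and both end as two molecules: an open-chain diene and carbon monoxide. On the left-hand side the carbonyl carbon C7 carries O1 and is bonded to C6 and C2 in the ring; C2 is bonded to C4, C4 is double-bonded to C5, and C5 closes the ring to C6, which holds the methyl group. Two bonds break, C6-C7 and C2-C7, and the ring is gone. On the right-hand side C6-C5 rises to a double bond and C4-C2 rises to a double bond, while C5-C4 drops to a single bond, so the chain reads C6, C5, C4, C2 with a double bond at each end. C7-O1 rises to a triple bond in carbon monoxide. The one group that differs is a 2-fluorophenyl group in the 2-fluorophenyl member and a trifluoromethyl group in the trifluoromethyl member. On each side it sits on C5, an atom whose bonds to C6 and C4 both change; C5 has no bond to C7.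

Which member has the lower, that is the more negative, reaction energy is said only for differences above 1.0 kcal/mol; neither kind of energy has structures of its own: structures and harmonic frequencies are those of B3LYP-D3(BJ)/def2-SVP; either member's reaction energy is a difference between the separate, relaxed molecules of the two sides: right-hand side less left-hand side; neither the level nor the medium changes: each number is a reaction energy at B3LYP-D3(BJ)/def2-SVP in the gas phase; each free energy is that of ideal gases at 1 atm and 298.15 K; one molecule ends as two in both reactions: translation and rotation are gained at the cost of vibration, a gain of entropy that the free energy counts and the electronic energy does not.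

In electronic energy the 2-fluorophenyl member shows a reaction energy of 30.4 kcal/mol, the trifluoromethyl member one of 32.3 kcal/mol, so that the 2-fluorophenyl member lies 1.9 kcal/mol lower.

The reaction energies in free energy are 15.2 kcal/mol (the 2-fluorophenyl member) and 16.9 kcal/mol (the trifluoromethyl member); the difference comes to 1.7 kcal/mol, and the lower value belongs to the 2-fluorophenyl member.

The trifluoromethyl member's reaction energy less the 2-fluorophenyl member's equals the energy of an exchange on paper, in which the trifluoromethyl member's reaction runs forwards and the 2-fluorophenyl member's backwards.

As the kind of energy changes, the 2-fluorophenyl member's reaction energy shifts by -15.2 kcal/mol, the trifluoromethyl member's by -15.4 kcal/mol; the difference between the two changes by 0.2 kcal/mol, from +1.9 kcal/mol to +1.7 kcal/mol.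

In this class, where 320 pairs of 264 reactions are counted, one reaction energy shifts by 14.8 kcal/mol and a pair's difference by 0.3 kcal/mol (median sizes); in eight pairs out of ten the difference changes by 0.7 kcal/mol at most; a lower member is named in electronic energy in 192 pairs; in free energy that member stays lower in 163, gives way in none, and the call is too close in 29; the pairs counted for the class include this pair.

For one more pair from the class, no correction is applied: the difference in electronic energy is taken over in free energy, and eight times out of ten that misses by 0.7 kcal/mol or less; of the 192 ranked pairs the ranking survives in 163; a difference changes by 0.3 kcal/mol in the median, a reaction energy on its own shifts by 14.8 kcal/mol: at least twice as much; the accuracy of the harmonic treatment is not what these counts test.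

Carried over unchanged, this pair's difference would be off by 0.2 kcal/mol, within the 0.7 kcal/mol allowed; the 2-fluorophenyl member stays the lower member, in electronic energy and in free energy.

How often such an estimate holds was counted on some computed cases of the class; for further cases it may hold less often.

The electronic reaction energies are better taken from ωB97M-V/def2-TZVP, which on the same geometries gives +25.1 kcal/mol for the 2-fluorophenyl member and +27.6 kcal/mol for the trifluoromethyl member.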